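Student: When a paper quotes a barrier for this loss of a hydrogen molecule, how much does that number depend on the level it was taken at?

Tutor: Let us begin with the molecule itself, `CC1(O)C[O:1][CH2:7]1`. It is a ring of four atoms, one of them the oxygen O1. Next to O1 sits the methylene carbon C7, which carries the two hydrogens H7a and H7b. On its other side C7 is bonded to the ring carbon that bears a methyl group and a hydroxyl group. The second methylene carbon of the ring, also bonded to O1, takes no part in the step.

Now read the whole step, `CC1(O)C[O:1][CH2:7]1>>C[C@@]1(O)C[O+:1]=[C-:7]1.[H][H]`. Both hydrogens leave the same carbon. C7-H7a breaks, C7-H7b breaks, and H7a-H7b forms, so a hydrogen molecule departs as `[H][H]`. What stays is `C[C@]1(O)[C-:7]=[O+:1]C1`, still a ring of four atoms, drawn with a negative formal charge on C7 and a positive one on O1. In the drawing C7-O1 rises to a double bond. At the saddle point the reacting atoms C7, H7a and H7b form a ring of three atoms.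

The saddle point and the minima on both sides of it were optimised at B3LYP-D3(BJ)/def2-SVP. Every other level is a single point on those geometries. That leaves open questions. How high is the climb out of the reactant minimum? What does each of the other levels make of it? What does the step cost from end to end?

A convention comes before any number: energies are given in electronic energy at B3LYP-D3(BJ)/def2-SVP in the gas phase, unless something else is named, and a barrier is counted from the minimum at the reactant end of the path.

For the climb, the calculation gives the following: on the geometries optimised at B3LYP-D3(BJ)/def2-SVP, the saddle point's and those of the minima on both sides, the barrier in electronic energy above the minimum at the reactant end of the path in the gas phase comes to 89.9 kcal/mol at B3LYP/def2-SVP, 93.1 kcal/mol at ωB97M-V/def2-TZVP and 89.3 kcal/mol at B3LYP-D3(BJ)/def2-SVP.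

Next the energy from one end of the path to the other. At the geometry's own level the calculation gives a reaction energy of 77.1 kcal/mol in electronic energy between the minima at the two ends of the path at B3LYP-D3(BJ)/def2-SVP in the gas phase. With the dispersion term left out it gives a reaction energy of 76.3 kcal/mol in electronic energy between the minima at the two ends of the path at B3LYP/def2-SVP//B3LYP-D3(BJ)/def2-SVP in the gas phase. The third level yields a reaction energy of 74.7 kcal/mol in electronic energy between the minima at the two ends of the path at ωB97M-V/def2-TZVP//B3LYP-D3(BJ)/def2-SVP in the gas phase.

Now to your question, the shifts of the barrier against the geometry's own level, in the same order. According to the calculation, going from B3LYP-D3(BJ)/def2-SVP to B3LYP/def2-SVP//B3LYP-D3(BJ)/def2-SVP, in electronic energy in the gas phase, moves the barrier, counted from the minimum at the reactant end of the path, by 0.6 kcal/mol, which counts as about the same. For the other functional with its own basis set, going from B3LYP-D3(BJ)/def2-SVP to ωB97M-V/def2-TZVP//B3LYP-D3(BJ)/def2-SVP, in electronic energy in the gas phase, raises the barrier, counted from the minimum at the reactant end of the path, by 3.8 kcal/mol.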